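The bonds to make, in `C1CC1[C:9]#[N+:4][O-:7].CC(=O)[C:6]#[CH:5]>>CC(=O)[c:6]1[c:9](C2CC2)[n:4][o:7][cH:5]1`, are C9-C6 and O7-C5. I read the left side now. C9 carries the cyclopropyl ring and a triple bond to N4. N4 is bonded to O7. N4 bears the positive charge and O7 the negative one. In the other molecule, C6 carries the acetyl group and a triple bond to C5, and C5 is the terminal carbon with its hydrogen. Now the right side. C9 is joined to C6 and O7 is joined to C5, so a ring closes. I count it: C6, C9, N4, O7, C5, five atoms. The cyclopropyl ring stays on C9 and the acetyl group stays on C6. C9-N4 and C6-C5 are triple bonds on the left and ring bonds on the right. The step drawn here, read from left to right, is a 1,3-dipolar cycloaddition of a nitrile oxide to an alkyne.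

The saddle point and the minima on both sides were optimised at B3LYP-D3(BJ)/def2-SVP. At the saddle point the reacting atoms form a ring of five atoms. How high is that saddle point? How much energy lies between the two sides? How far do those numbers differ from level to level? I begin with the level of the geometry. Here the level is B3LYP-D3(BJ)/def2-SVP in the gas phase, energies are told in electronic energy and a barrier is measured from the separated molecules, save where something else is named. The calculation gives a barrier of 5.5 kcal/mol above the separated molecules, in electronic energy at B3LYP-D3(BJ)/def2-SVP in the gas phase. For the two sides I have a reaction energy of -87.0 kcal/mol between the separate, relaxed molecules of the two sides, in electronic energy at B3LYP-D3(BJ)/def2-SVP in the gas phase.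

I keep those structures now. The remaining levels are single points on them. I turn to M06-2X/def2-TZVP. This single point yields a barrier of 12.0 kcal/mol above the separated molecules, in electronic energy at M06-2X/def2-TZVP//B3LYP-D3(BJ)/def2-SVP in the gas phase. For the two sides it yields a reaction energy of -84.5 kcal/mol between the separate, relaxed molecules of the two sides, in electronic energy at M06-2X/def2-TZVP//B3LYP-D3(BJ)/def2-SVP in the gas phase. Going from B3LYP-D3(BJ)/def2-SVP to M06-2X/def2-TZVP//B3LYP-D3(BJ)/def2-SVP, in electronic energy in the gas phase, raises the barrier, counted from the separated molecules, by 6.5 kcal/mol.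

Then PBE0-D3(BJ)/def2-TZVP, the second single point. I ask the same two things, saddle point and then the two sides. The saddle point carries a barrier of 7.5 kcal/mol above the separated molecules, in electronic energy at PBE0-D3(BJ)/def2-TZVP//B3LYP-D3(BJ)/def2-SVP in the gas phase. The two sides come with a reaction energy of -89.5 kcal/mol between the separate, relaxed molecules of the two sides, in electronic energy at PBE0-D3(BJ)/def2-TZVP//B3LYP-D3(BJ)/def2-SVP in the gas phase. Going from B3LYP-D3(BJ)/def2-SVP to PBE0-D3(BJ)/def2-TZVP//B3LYP-D3(BJ)/def2-SVP, in electronic energy in the gas phase, raises the barrier, counted from the separated molecules, by 2.0 kcal/mol.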